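Which bonds have to be made and broken in `CN=[C:7]=[N:9]c1ccccc1Cl.C[C:5](=[O:8])[OH:3]>>C/N=[C:7](/[NH:9]c1ccccc1Cl)[O:8][C:5](C)=[O:3]`? The step drawn here, read from left to right, is an addition of a carboxylic acid to a carbodiimide over a ring of six, giving the O-acylisourea.

Two bonds form, N9-H3 and C7-O8, and one breaks, O3-H3. H3 passes from O3 to N9, and O8 becomes bonded to C7.

What does each molecule bring to the reacting atoms? The carbodiimide `CN=[C:7]=[N:9]c1ccccc1Cl` has C7 as its central carbon, double-bonded to N9 and to a second nitrogen, which bears no label and carries a methyl group. N9 carries an aryl ring, and the ring carbon next to the one bonded to N9 carries a chlorine atom. The carboxylic acid `C[C:5](=[O:8])[OH:3]` has C5 bonded to a methyl group, to O8 by a double bond and to O3 by a single bond, and O3 holds H3.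

Which other bonds differ between the two sides of the drawing? N9-C7 drops to a single bond. O8-C5 drops to a single bond, and C5-O3 rises to a double bond.

What stands at these atoms in the product `C/N=[C:7](/[NH:9]c1ccccc1Cl)[O:8][C:5](C)=[O:3]`? C7 is bonded to N9, to O8 and to the methyl-bearing nitrogen. N9 holds the former H3 and the aryl ring, and O8 links C7 to C5. No atom in the three structures carries a formal charge.

A barrier is counted from the separated molecules; the level is B3LYP-D3(BJ)/def2-SVP throughout, and the kind of energy is electronic; every structure stays as optimised in the gas phase; a solvent model changes the energy alone. This step's barrier is 5.3 kcal/mol in the gas phase and 7.5 kcal/mol in a conductor-like polarizable continuum model of toluene, a shift of +2.2 kcal/mol with the change of medium. Looking at all 31 counted steps of this class, eight of ten shifts lie from +1.7 kcal/mol to +2.6 kcal/mol, around a median of +2.3 kcal/mol; this step, itself counted, lies within that span. When a further step of the class is taken up, the estimate of the barrier in the conductor-like model of toluene is the value in the gas phase plus 2.3 kcal/mol, in most cases within 0.6 kcal/mol (so far does the span reach from its median); the margin tells how well the one medium's barrier can stand in for the other's, nothing on the continuum model's accuracy. Worked through for this step, 5.3 kcal/mol plus 2.3 kcal/mol equals 7.6 kcal/mol; in the conductor-like model of toluene the calculation finds 7.5 kcal/mol; the two lie 0.1 kcal/mol apart, inside the margin; with nothing added the gap would be 2.2 kcal/mol.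

How often such an estimate holds was counted on some computed cases of the class; for further cases it may hold less often.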